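How high a barrier stands between the two sides of this step?

The step as drawn: `c1c(N2CCN(C)CC2)[c:1]c(c(Nc2nc3n(-c4ccc5c(CCC5)c4)cc(c(c3cn2)=O)C(N)=O)c1)OC[CH:5]=[CH2:8]>>c12c(CCC2)cc(-n2c3nc(Nc4ccc([c:1]5c4OC[C@H:5]5[CH2:8])N4CCN(C)CC4)ncc3c(c(C(N)=O)c2)=O)cc1`.

What happens here is an attack of an aryl radical on an allyl group that closes a five-membered ring.

Which bonds have to change? C5-C1 forms, and C8-C5 turns into a single bond. In the reactant C1 is the ring carbon that carries the radical. In the product C8 carries it, as a methylene end.

What sits next to the reacting atoms? C1 lies between two substituted ring carbons: one bears the allyloxy oxygen, the other the nitrogen of the piperazine ring. The ring carbon beyond the oxygen-bearing one bears the amine nitrogen that links the arene to the fused heterocycle. C5 is the inner alkene carbon, joined to the methylene carbon on the oxygen, and C8 is the terminal alkene carbon.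

How close do C1 and C5 come at the transition state? The calculation places C5-C1 at 2.32 Å at the saddle point, beside C5-C1 at 1.52 Å at the path's end.

And how much has the alkene bond stretched there? The optimised structures give C8-C5 of length 1.32 Å at the reactant end of the path, C8-C5 at 1.35 Å in the transition structure and C8-C5 at 1.49 Å at the path's product end.

Now the energies: barriers start from the starting minimum, as gas-phase electronic energy. Behind both energies and geometries stands the neural network potential OrbMol v2.

How high is the climb to the transition state? The ring closure meets a 4.7 kcal/mol barrier. The path was traced from a single starting conformer.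

And where does the step come out? The ring closure has a reaction energy that comes to -32.6 kcal/mol from start to end of the path. The potential imitates ωB97M-V with def2-TZVPD.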